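What happens to the atoms when this diazo compound meets this alkyne, and how high is the barrier?

Start from the groups on the reacting atoms, in the reaction as drawn: `CN(C)C(=O)[CH:6]=[N+:9]=[N-:8].CC(=O)[C:2]#[CH:1]>>CC(=O)[C:2]1=[CH:1][N:8]=[N:9][C@@H:6]1C(=O)N(C)C`. As drawn, from left to right, this step is a 1,3-dipolar cycloaddition of a diazo compound to an alkyne.

In the diazo compound, `CN(C)C(=O)[CH:6]=[N+:9]=[N-:8]`, C6 carries one hydrogen and a dimethylamide group, joined through that group's carbonyl carbon. C6 is doubly bonded to N9, and N9 is doubly bonded to the end nitrogen, N8. The formal charges stand on these two nitrogens: plus on N9, minus on N8. The chain that reacts therefore has three atoms, C6, N9 and N8.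

In the alkyne, `CC(=O)[C:2]#[CH:1]`, C1 and C2 share the triple bond. C1 is the terminal carbon and bears one hydrogen. C2 bears an acetyl group, joined through its carbonyl carbon. A carbonyl carbon thus stands right next to C6 on one partner and right next to C2 on the other.

Now the bonds. The two ends of the chain meet the two alkyne carbons: C6-C2 is a new bond, and N8-C1 is a new bond. Two bonds form, and none breaks outright. C6-N9 drops to a single bond. C2-C1 goes from a triple bond to a double bond. Between N9 and N8 the drawing shows a double bond on both sides of the arrow.

What is new in the product, `CC(=O)[C:2]1=[CH:1][N:8]=[N:9][C@@H:6]1C(=O)N(C)C`, is a ring of five atoms with two neighbouring nitrogens and no formal charges. The acetyl and dimethylamide groups now sit on neighbouring ring carbons, and C6, which keeps its hydrogen, is a stereocentre as drawn.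

Electronic energies in the gas phase, barriers from the separated molecules; both levels on geometries from B3LYP-D3(BJ)/def2-SVP. Between B3LYP/def2-SVP and B3LYP-D3(BJ)/def2-SVP this step's barrier moves by -9.7 kcal/mol: from 17.9 kcal/mol to 8.2 kcal/mol. Among the 226 steps of its class computed alike the median move is -7.9 kcal/mol; between -9.7 kcal/mol and -6.2 kcal/mol lie eight of ten: this step lies at the lower edge of that span. In eight of ten or more of these steps the class's median, added to the barrier at B3LYP/def2-SVP, gave the barrier at B3LYP-D3(BJ)/def2-SVP to within 1.8 kcal/mol: on a next step of the class computed alike allow for that much. On this step itself 17.9 kcal/mol with the median added gives 10.0 kcal/mol, 1.8 kcal/mol from the 8.2 kcal/mol at B3LYP-D3(BJ)/def2-SVP: within that allowance.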